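In the ring of `CC[c:10]1[n:11][n:7][cH:6][n:5][n:9]1` the carbon C10 carries an ethyl group and the carbon C6 carries a hydrogen. Each of these two carbons stands between two ring nitrogens. In `C[C:1]#[CH:3]` the terminal carbon C3 carries a hydrogen, and C1 carries the methyl group. The step as drawn is `CC[c:10]1[n:11][n:7][cH:6][n:5][n:9]1.C[C:1]#[CH:3]>>CC[C@:10]12[N:11]=[N:7][C@H:6]([N:5]=[N:9]1)[C:1](C)=[CH:3]2`.

As drawn, from left to right, this step is a Diels-Alder reaction of an azine with an alkyne.

The drawing pairs the ethyl-bearing C10 with the terminal C3, and C6 with the methyl-bearing C1. The new bonds are C10-C3 and C6-C1. N9-N5 rises to a double bond, and so does N11-N7. C3-C1, triple in the alkyne, is drawn double in the product.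

From the structures one would expect both new bonds to form through a single transition state, with no intermediate and a path in one stage.

The forecaster reasoned that C6 should be the more electrophilic ring carbon and that C1 should be the harder alkyne carbon to reach. The forecaster judged that the free approach of the small terminal C3 should count for more, so C10-C3 should change before C6-C1.

The forecaster reasoned that an alkyne would be a somewhat reluctant partner and that the methyl group on it would ease the barrier slightly. The forecaster judged that the transition state would be central because the forming bonds would need to be considerably shortened by then.

Here the level is B3LYP-D3(BJ)/def2-SVP in the gas phase, energies are told in electronic energy and a barrier is measured from the complex of the two partners, save where something else is named. By bond order is meant the Wiberg bond order in the IAO basis.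

How many stages does the path run through? The blind forecast that the path would run in one stage holds: the path has a single stage.

Where does the transition state lie? The transition state lies at 42% of the stretch of the path in which the bonds change. The bonds to look at are C10-C3 and C6-C1: at 42% of the stretch of the path in which the bonds change, the electronic energy at B3LYP-D3(BJ)/def2-SVP in the gas phase is 20.3 kcal/mol above the complex of the two partners, with C10-C3 at 2.13 Å (bond order 0.34), C6-C1 at 2.23 Å (0.29). Regarding the position of this saddle point, the blind forecast that the transition state would be central does not hold: early or late is judged here by the bond orders: on average the two forming bonds have come 31% of their way at the transition state (early under 40%, late over 60%), which makes it early; the place on the way, in per cent of the stretch, is a second measure.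

How high is the barrier? The calculation gives a barrier that comes to 22.2 kcal/mol in electronic energy above the complex of the two partners at ωB97M-V/def2-TZVP//B3LYP-D3(BJ)/def2-SVP in the gas phase. Beside it stands a barrier that comes to 20.3 kcal/mol in electronic energy above the complex of the two partners at B3LYP-D3(BJ)/def2-SVP in the gas phase. The blind forecast of 22.0 kcal/mol for the barrier in electronic energy above the complex of the two partners at B3LYP-D3(BJ)/def2-SVP in the gas phase lies 1.7 kcal/mol over the calculated value and counts as a hit.

Do the two forming bonds change together or one after the other? The blind forecast that C10-C3 would change before C6-C1 along the path has the numbers leaning for it: they put C10-C3 slightly ahead, though not by enough on every measure for a firm call. At the transition state, C10-C3 and C6-C1 are about equally far along.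

The next stop on the path again concerns C10-C3 and C6-C1: at 73% of the stretch of the path in which the bonds change, the electronic energy at B3LYP-D3(BJ)/def2-SVP in the gas phase is 1.3 kcal/mol above the complex of the two partners, with C10-C3 at 1.80 Å (bond order 0.77), C6-C1 at 1.88 Å (0.71).

The point at 73% of that stretch is not the path's end: its energy stands 34.1 kcal/mol above the minimum at the product end of the path. The calculation finds a reaction energy that comes to -32.8 kcal/mol in electronic energy between the minima at the two ends of the path at B3LYP-D3(BJ)/def2-SVP in the gas phase.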